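`C[B:5](C)[O:9][C:3](C1CC1)=[CH2:6].[CH2:8]=[O:1]>>C[B:5](C)[O:1][CH2:8][CH2:6][C:3](C1CC1)=[O:9]`

`C[B:5](C)[O:9][C:3](C#N)=[CH2:6].[CH2:8]=[O:1]>>C[B:5](C)[O:1][CH2:8][CH2:6][C:3](C#N)=[O:9]`

The pair shown is made of two reactions of a single class: each time, from left to right as drawn, an aldol addition of a boron enolate to an aldehyde over a ring of six in which boron passes from the enolate's oxygen to the aldehyde's.

Both the cyclopropyl member and the cyano member start from the same aldehyde, formaldehyde, with C8 as its carbon and O1 as its oxygen, and both enolates carry a boron with two methyl groups, B5, on O9. The left-hand side of each reaction is two separate molecules: the boron enolate, with its double bond between C3 and C6, and formaldehyde. The right-hand side is one molecule: a ketone with C3 as its carbonyl carbon and O9 as its oxygen, and a chain running from C3 through C6 and C8 to O1, which now carries the boron. The right-hand side has two bonds that the left-hand side lacks, C6-C8 and B5-O1. The O9-B5 bond is gone. C3-O9 rises to a double bond, while C6-C3 and O1-C8 each drop to a single bond. The one group changed is the cyclopropyl ring of the cyclopropyl member, which is a cyano group in the cyano member. On both sides it sits on C3, an atom whose bonds change, and next to C6 and O9, where bonds form or break.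

One definition serves both members: right-hand side less left-hand side, taken between the separate, relaxed molecules of the two sides; the same structures, those optimised in the gas phase, are used in both media; lower means further towards the negative; at 1.0 kcal/mol or less apart, two reaction energies are too close to call; the four reaction energies are electronic energies, computed at B3LYP-D3(BJ)/def2-SVP.

Taken in the gas phase, the reaction energy is -38.7 kcal/mol in the cyclopropyl member's case and -31.4 kcal/mol in the cyano member's: a difference of 7.3 kcal/mol, and the cyclopropyl member lies lower.

The reaction energies in a conductor-like polarizable continuum model of acetonitrile are -38.0 kcal/mol (the cyclopropyl member) and -30.2 kcal/mol (the cyano member): a difference of 7.8 kcal/mol, and the cyclopropyl member lies lower.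

On paper, the cyano member's reaction forwards and the cyclopropyl member's backwards add up to an exchange, whose energy is the cyano member's reaction energy less the cyclopropyl member's.

Putting the conductor-like model of acetonitrile in place of the gas phase shifts the cyclopropyl member's reaction energy by +0.7 kcal/mol and the cyano member's by +1.2 kcal/mol; the difference between the two changes by 0.5 kcal/mol, from +7.3 kcal/mol to +7.8 kcal/mol.

In this class, where 43 pairs of 38 reactions are counted, a reaction energy shifts by 0.8 kcal/mol in the median, a difference by 0.5 kcal/mol (sizes only); eight in ten differences change by 1.0 kcal/mol at most; of 29 pairs with a lower member in the gas phase, that member is still the lower in the conductor-like model of acetonitrile in 27, the other one in none, and the call is too close in 2; this pair is one of the pairs counted for the class.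

For a pair of the class that was not counted, take the difference in the conductor-like model of acetonitrile to be its value in the gas phase: within 1.0 kcal/mol of that value eight times out of ten; of the 29 ranked pairs the ranking survives in 27; single reaction energies are shifted more, but less than twice as much: 0.8 kcal/mol against 0.5 kcal/mol in the median; whether the continuum model is right in itself, these counts do not say.

In this pair the difference changes by 0.5 kcal/mol, within the rule's 1.0 kcal/mol; and the cyclopropyl member keeps the lower reaction energy from the gas phase to the conductor-like model of acetonitrile.

How often such an estimate holds was counted on some computed cases of the class; for further cases it may hold less often.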